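Let us begin with what is drawn on the board: `C[C:7]1=[C:5](C)[C@H:3](C(F)F)[C:9]1=O>>C[C:7](/[C:5](C)=[CH:3]/C(F)F)=[C:9]=O`. On the left we have a four-membered ring. C7 and C5 share the ring's double bond, and each of them carries a methyl group. Next to C5 sits C3, which carries one hydrogen and the difluoromethyl group. C9 is the carbonyl carbon, and it closes the ring through its bonds to C3 and C7. On the right the ring is gone. C9 now stands between C7 and its oxygen, doubly bonded on both sides. The two methyl groups stay on C7 and C5, and the hydrogen and the difluoromethyl group stay on C3. Both sides hold the same atoms, so nothing enters or leaves.

Comparing the two drawings, we can list the changes: C9-C3 breaks, C5-C3 rises to a double bond, C9-C7 rises to a double bond, and C7-C5 drops to a single bond. No two atoms that are apart on the left end up bonded on the right.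

The step drawn here, read from left to right, is an electrocyclic ring opening of a cyclobutenone to a vinylketene.

What would we say from the structures alone? The forecaster reasoned that opening the ring should pay and that building the ketene should cost. The forecaster assumed that the two methyl groups would help both ends of the path about equally. The transition state would then sit near the midpoint of the path, with C9-C3 stretched and the new double bond at C9 only partly made. The forecaster reasoned that the breaking of this bond and the rotation of the groups on C3 would run together, and it concluded that the path should have a single stage through one transition state. An intermediate or a hidden plateau should not appear. For the height of the climb, the forecaster reasoned from openings of this kind with alkyl groups on the alkene carbons, and it expected the outward-turning difluoromethyl group to bring the barrier down slightly.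

Now we walk along the path itself, from the ring towards the open chain. We need two conventions for that. The level is B3LYP-D3(BJ)/def2-SVP in the gas phase and the energies are given in electronic energy, unless something else is named; a barrier is counted from the minimum at the reactant end of the path. By bond order is meant the Wiberg bond order in the IAO basis.

The bond to watch is C9-C3. Where does its change reach the middle? C9-C3 is half changed at 58% of the stretch of the path in which the bonds change. And where along that stretch do we meet the top of the climb? The transition state lies at 65% of that stretch. Now the place of the saddle point on the path: the blind forecast that the transition state would be central does not hold: judged by how far the bond changes have come, the transition state is late.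

Let us stop at that saddle point and look at the atoms of the breaking bond. How long is the bond there, and how much of it remains by bond order? 65% into the stretch of the path in which the bonds change, the electronic energy at B3LYP-D3(BJ)/def2-SVP in the gas phase stands at 27.2 kcal/mol above the minimum at the reactant end of the path; C9-C3 is 2.17 Å long (bond order 0.38). The climb to this saddle point comes out as a barrier of 27.2 kcal/mol in electronic energy above the minimum at the reactant end of the path at B3LYP-D3(BJ)/def2-SVP in the gas phase. Beside it stands a barrier of 30.1 kcal/mol in electronic energy above the minimum at the reactant end of the path at ωB97M-V/def2-TZVP//B3LYP-D3(BJ)/def2-SVP in the gas phase. As to the height of the climb, the blind forecast of 29.0 kcal/mol for the barrier in electronic energy above the minimum at the reactant end of the path at B3LYP-D3(BJ)/def2-SVP in the gas phase came out 1.8 kcal/mol too high, which counts as a hit.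

We go on to the far side of the saddle point and look at the same bond once more. What remains of C9-C3 at the last point that we tell? 96% into the stretch of the path in which the bonds change, the electronic energy at B3LYP-D3(BJ)/def2-SVP in the gas phase stands at 19.7 kcal/mol above the minimum at the reactant end of the path; C9-C3 is 2.48 Å long (bond order 0.11). The point at 96% of that stretch is not the path's end: its energy stands 11.3 kcal/mol above the minimum at the product end of the path. The step comes with an 8.4 kcal/mol reaction energy in electronic energy between the minima at the two ends of the path at B3LYP-D3(BJ)/def2-SVP in the gas phase. The blind forecast that the path would run in one stage holds: the path has a single stage.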